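Let us put the step on the board: `C/[N:1]=[C:2](\C(F)(F)F)[O:8][c:7]1ccc(C=O)cc1>>C[N:1]([C:2](C(F)(F)F)=[O:8])[c:7]1ccc(C=O)cc1`. As drawn, from left to right, this step is a Chapman rearrangement.

The forecaster pictured an aryl group shifting from oxygen to nitrogen, with C7 bridging O8 and N1. It reasoned that the nitrogen lone pair would attack the ipso carbon C7 while C7-O8 lengthened.

Let us read the drawing with that thought beside it. On the left, C7 is the ring carbon bonded to O8, and O8 is bonded to C2. C2 carries the trifluoromethyl group, N1 carries the methyl group, and a formyl group stands para to C7. Going from left to right, C7-N1 forms, C7-O8 breaks, O8-C2 rises to a double bond and C2-N1 drops to a single bond.

The forecaster likened the step to a nucleophilic aromatic substitution. C7 should become roughly tetrahedral, and the aromatic ring should take on partial negative charge. The forecaster expected the formyl group to accept that charge at the para position. It reasoned that the trifluoromethyl group would weaken the nitrogen as a nucleophile somewhat; it also expected that group to make the reactant less stable relative to the amide. The forecaster reasoned that the bridging geometry would force poor orbital overlap and make the step demanding; it thought the two electron-withdrawing groups would lower the barrier all the same.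

For the geometry, the forecaster expected both C7-N1 and C7-O8 to be stretched at the transition state. It reasoned that the smaller oxygen would keep C7-O8 slightly shorter than C7-N1. The forecaster also reasoned that the bridging geometry would keep the transition state near the middle of the path.

We leave all of that on the left of the board and turn to the calculation. The path runs in one stage. Unless something else is named, an energy here is an electronic energy at ωB97M-V/def2-TZVP on geometries from B3LYP-D3(BJ)/def2-SVP in the gas phase, and a barrier is counted from the minimum at the reactant end of the path. Between the two ends, the calculation places a reaction energy in electronic energy between the minima at the two ends of the path at ωB97M-V/def2-TZVP//B3LYP-D3(BJ)/def2-SVP in the gas phase that comes to -17.5 kcal/mol. How high is the pass between them? The computed step has a barrier of 41.5 kcal/mol in electronic energy above the minimum at the reactant end of the path at ωB97M-V/def2-TZVP//B3LYP-D3(BJ)/def2-SVP in the gas phase. The blind forecast of 33.0 kcal/mol for the barrier in electronic energy above the minimum at the reactant end of the path at ωB97M-V/def2-TZVP//B3LYP-D3(BJ)/def2-SVP in the gas phase was 8.5 kcal/mol too low.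

Next we look at the carbon that moves, starting on the oxygen side. The calculation has C7-O8 at 1.38 Å at the reactant end of the path and C7-O8 at 1.71 Å at the transition state. The forecast of 1.90 Å for C7-O8 was 0.19 Å too long. Over on the nitrogen side, the optimised structure has C7-N1 at 1.84 Å. The forecast of 1.95 Å for C7-N1 was 0.11 Å too long, which counts as a hit. The new bond ends up with C7-N1 at 1.43 Å at the product end of the path.

What about the electrons? The charges are IAO charges and the bond orders are of Wiberg's kind, in the IAO basis, at B3LYP-D3(BJ)/def2-SVP. For the nitrogen we write N1 with a charge of -0.29 e at the reactant end of the path, and next to it N1 with a charge of -0.20 e at the transition state. For the oxygen the pair is O8 with a charge of -0.30 e at the reactant end of the path and O8 with a charge of -0.36 e at the transition state. The migrating carbon has C7 with a charge of 0.22 e at the reactant end of the path and C7 with a charge of 0.26 e at the transition state.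

Now we add the bond orders to the drawing. Around the moving carbon we find a C7-N1 bond order of 0.50 and a C7-O8 bond order of 0.56. Around C2 we find an O8-C2 bond order of 1.29 and a C2-N1 bond order of 1.59.

How far along the way are the two bonds at the top of the pass? C7-N1 has covered 50% of the way to its product bond order, and C7-O8 has covered 43% of the way to its product bond order. The two forming and breaking bonds have made 46% of their change in bond order on average, and the calculation reports a synchronicity of 0.92 at the transition state. The blind forecast that the transition state would be central holds: this is a central transition state.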